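We have this drawn on the board: `O=C1C[C@H]2O[C@H]([C@H](OC(=O)c3ccccc3)c3ccccc3)[C@H]([OH:7])[C@H]2O1.CN(C)c1cc[n+:5]([C:8](C)=O)cc1.CC(C)C(=O)[O-:2]>>C[C:8](=O)[O:7][C@@H]1[C@H]2OC(=O)C[C@H]2O[C@@H]1[C@H](OC(=O)c1ccccc1)c1ccccc1.CC(C)C(=O)[OH:2].CN(C)c1cc[n:5]cc1`. What happens here is an acyl transfer from an acyl pyridinium ion to an alcohol, with a carboxylate taking the proton.

On the left stands the substrate, two fused five-membered rings, one a lactone and the other a cyclic ether. The ether ring bears the hydroxyl group O7-H7 and, on the neighbouring carbon, a side chain carrying a phenyl ring and a benzoate ester. Beside it we have the acetyl dimethylaminopyridinium, where the acetyl carbon C8 sits on the ring nitrogen N5, and N5 bears the formal positive charge. The third partner is the isobutyrate, with its negative charge drawn on O2. On the right, O7 carries the acetyl group, O2 carries the former H7, and N5 is a neutral pyridine nitrogen. So O7-C8 forms, H7-O2 forms, C8-N5 breaks and O7-H7 breaks.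

What would someone holding only these drawings say about the barrier and the two forming bonds? The forecaster saw the structures, the bonds that change, the method and the questions, but no number. The forecaster reasoned that the reactants would be a tightly bound ion pair. Part of the barrier should come from reorganising that pair. The carboxylate would have to turn toward the hydroxyl hydrogen, and the oxygen lone pair would have to line up with the acetyl carbonyl. The forecaster argued that charge neutralisation should strongly favour the products. The pyridinium was thought to be a highly activated acyl donor with an excellent neutral leaving group. The forecaster concluded that these features should keep the intrinsic barrier down. The neighbours of the hydroxyl group should weaken its nucleophilicity slightly but should make it a little more acidic.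

For the transition state, the forecaster expected the proton to be largely on the carboxylate. It reasoned that attack would need a free alkoxide-like oxygen and that the base would be strong in the gas phase. H7-O2 should be only slightly longer than a normal hydroxyl bond. The forecaster expected O7-C8 to be partly formed but clearly longer than a single bond, since a highly electrophilic acyl group should favour a fairly early attack.

Now we turn to the calculation. The neural network potential OrbMol v2 provided both geometries and energies. The potential mimics ωB97M-V/def2-TZVPD. Every electronic energy includes a correction from a small network trained on related steps at the potential's target DFT level. Barriers are counted from the minimum at the start of the path, in gas-phase electronic energy; at the reactant end the molecules lie together as a single complex.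

The overall step comes with a -10.8 kcal/mol reaction energy between the path's two minima, the products lying together as one complex. The climb comes out as a 5.2 kcal/mol barrier. The blind forecast of 11.0 kcal/mol for the barrier lay 5.8 kcal/mol too high. A single arrangement and conformer of the partners was followed, and a lower one may exist.

Next we look at the geometry. GFN2-xTB gave the bond orders, of Wiberg's kind.

The ester linkage gives us a reference, with O7-C8 at 1.37 Å at the product end. The computed saddle point has an O7-C8 bond order of 0.24 in the transition state and an O7-C8 distance of 2.06 Å at the saddle point. The guess of 1.80 Å for O7-C8 ended up 0.26 Å too short.

Turning to the carbon-nitrogen bond, we read a C8-N5 distance of 1.47 Å at the reactant end of the path. The saddle point shows C8-N5 at 1.51 Å at the saddle and a C8-N5 bond order of 0.85.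

On the hydroxyl group we find O7-H7 of length 1.01 Å at the reactant end of the path. The computed saddle point gives it an O7-H7 distance of 1.24 Å at the saddle and an O7-H7 bond order of 0.35.

There remains the bond between the proton and the carboxylate oxygen, with an H7-O2 separation of 0.98 Å in the path's last minimum. The saddle point carries an H7-O2 bond order of 0.47 at the transition state and an H7-O2 distance of 1.17 Å in the transition state. The guess of 1.12 Å for H7-O2 proved 0.05 Å too short. The electronic energies contain no zero-point energy, and a hydrogen moves in this step. The path ends with the pyridine off the carbon, and a shallow adduct in between cannot be ruled out at the reference level.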